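In `CC(=O)[C:6]#[N+:9][O-:1].CC[C:7]#[C:2]C(=O)OC>>CC[c:7]1[o:1][n:9][c:6](C(C)=O)[c:2]1C(=O)OC`, the bonds to be made are C6-C2 and O1-C7, and no bond breaks as drawn. As drawn, from left to right, this step is a 1,3-dipolar cycloaddition of a nitrile oxide to an alkyne.

What are the two molecules? The one on the left, `CC(=O)[C:6]#[N+:9][O-:1]`, links C6, N9 and O1 in that order. C6 carries an acetyl group and is joined to N9 by a triple bond. N9 has a positive formal charge, and O1, bonded to N9 alone, has a negative one. The one on the right, `CC[C:7]#[C:2]C(=O)OC`, has a triple bond between C7 and C2 with no hydrogen on either of these carbons. C7 carries an ethyl group and C2 a methyl ester group.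

Which atom meets which? C2, the carbon with the ester group, is joined to C6, the carbon with the acetyl group. C7, the carbon with the ethyl group, is joined to O1, the oxygen of the nitrile oxide.

What becomes of the bonds already there? C6-N9, drawn as a triple bond on the left, drops to a double bond. C2-C7, also a triple bond on the left, drops to a double bond. N9-O1 is drawn as a single bond on both sides.

What shape do the reacting atoms take at the saddle point? They form a ring of five atoms.

What is new in the product? `CC[c:7]1[o:1][n:9][c:6](C(C)=O)[c:2]1C(=O)OC` is an isoxazole with a new five-membered ring, and it has no formal charges. C7 now bears O1 and the ethyl group, C2 the ester group, and C6 the acetyl group.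

Gas phase, electronic energies, barriers from the separated molecules; the geometries come from B3LYP-D3(BJ)/def2-SVP. This step's barrier is 13.5 kcal/mol at B3LYP/def2-SVP and 6.0 kcal/mol at B3LYP-D3(BJ)/def2-SVP: it moves by -7.5 kcal/mol. Over 107 steps of the class, computed alike, that change has a median of -6.7 kcal/mol; its middle eight tenths run from -8.5 kcal/mol to -5.2 kcal/mol: this step lies inside that span. The barrier at B3LYP/def2-SVP with the class's median added came within 1.8 kcal/mol of the barrier at B3LYP-D3(BJ)/def2-SVP in eight of ten or more of these steps: allow for as much on a next step of the class. Tried on this step: 6.8 kcal/mol expected, 6.0 kcal/mol found at B3LYP-D3(BJ)/def2-SVP: off by 0.8 kcal/mol, inside the allowance.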